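The bonds to be made in `CC(=O)/[CH:8]=[N+:2](\C)[CH2-:1].N#C/[CH:4]=[CH:5]/C#N>>CC(=O)[C@@H:8]1[N:2](C)[CH2:1][C@H:5](C#N)[C@H:4]1C#N` are C8-C4 and C1-C5, two new carbon-carbon single bonds, and no bond is drawn as breaking. The step drawn here, read from left to right, is a 1,3-dipolar cycloaddition of an azomethine ylide to an alkene.

The azomethine ylide `[CH2-:1]/[N+:2](C)=[CH:8]/C(C)=O` reacts through a chain of three atoms: C8, N2 and C1. C8 carries one hydrogen and an acetyl group and is joined to N2 by a double bond. N2 bears the formal positive charge and a methyl group. C1 is a methylene end with the formal negative charge, bound to N2 by a single bond. Across the double bond at C8, the acetyl group stands cis to the methyl group on N2 and trans to C1.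

The alkene `N#C/[CH:4]=[CH:5]/C#N` has two carbons, C4 and C5, joined by a double bond. Each carries one hydrogen and one cyano group, and the two cyano groups stand trans across that double bond. The cyano groups and the acetyl carbonyl are drawn unchanged on both sides of the reaction.

C8 meets C4 and C1 meets C5, so each alkene carbon gains one partner from the ylide. C4-C5 drops to a single bond in the same step. The two ends of the ylide are linked through N2, so the two new bonds close a ring.

The product `CC(=O)[C@H:8]1[C@H:4](C#N)[C@@H:5](C#N)[CH2:1][N:2]1C` is a five-membered ring of one nitrogen and four carbons. In it N2 is a neutral amine nitrogen with three single bonds, to C8, C1 and its methyl group; C8 holds the acetyl group and one hydrogen, C4 and C5 each a cyano group and one hydrogen, and C1 two hydrogens. C8, C4 and C5 are stereocentres as drawn.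

The geometries come from B3LYP-D3(BJ)/def2-SVP; the barriers, electronic energies in the gas phase, count from the complex of the two partners. At B3LYP/def2-SVP the saddle point lies 0.8 kcal/mol below the separated molecules and above the complex to which they first bind, 3.1 kcal/mol below them: the barriers here count from that complex. Keep basis-set superposition in mind: with a double-zeta basis, partners that sit close use each other's basis functions, so the complex and the saddle point both come out a few kcal/mol too low relative to the separated molecules. This step's barrier reads 2.3 kcal/mol at B3LYP/def2-SVP and 1.3 kcal/mol at B3LYP-D3(BJ)/def2-SVP, a move by -1.0 kcal/mol. For that change the class's median is -2.1 kcal/mol over 308 steps computed alike; eight of ten lie between -3.2 kcal/mol and -1.3 kcal/mol; this step lies over the upper end of that span. What to allow for on a next step of this class computed alike: 1.1 kcal/mol around the barrier at B3LYP/def2-SVP with the class's median added, as in eight of ten or more of these steps. For this step the sum is 0.2 kcal/mol and the barrier at B3LYP-D3(BJ)/def2-SVP 1.3 kcal/mol: 1.1 kcal/mol apart, within the allowance; the allowance is the longer of the span's two sides, so a step beyond the span's nearer end can still lie within the allowance; taken as it is, the barrier at B3LYP/def2-SVP misses that at B3LYP-D3(BJ)/def2-SVP by 1.0 kcal/mol; this step is one of the 308 steps counted.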